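At the reactant end of the path stand two molecules, `C[c:5]1[n:4][cH:3][cH:7][n:11][n:8]1` and `O=[N+]([O-])/[CH:10]=[CH:6]/C(F)(F)F`. The first is a ring of six atoms, three of them nitrogen, with a methyl group on one ring carbon. In the labels that carbon is C5, flanked by N4 and N8, and the ring runs on from N4 through C3 and C7 to N11 and back to N8. C5 and C7 stand opposite each other across the ring, C5 with its methyl group and C7 with a hydrogen. The second molecule is an open chain: C10 carries the nitro group, C6 carries the trifluoromethyl group, and a double bond joins the two.

The product, `C[C@:5]12[N:4]=[CH:3][C@H:7]([N:11]=[N:8]1)[C@@H:10]([N+](=O)[O-])[C@@H:6]2C(F)(F)F`, tells which atoms must meet. It holds every atom of both molecules. C6 is now bonded to C5 and C10 to C7, so two bonds form, C5-C6 and C7-C10. C5 and C7 are now linked along three bridges of two atoms each: through N4 and C3, through N8 and N11, and through C6 and C10.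

The drawing changes at other bonds as well. C6-C10 drops to a single bond. Each of N4-C3 and N8-N11 rises to a double bond. Each of C5-N4, C5-N8, C3-C7 and N11-C7 drops to a single bond. The nitro group, the trifluoromethyl group and the methyl group stay on their carbons.

Where do the four carbons C5, C6, C7 and C10 stand near the reactant end, and what is the energy there? Energies are given in electronic energy at B3LYP-D3(BJ)/def2-SVP in the gas phase, unless something else is named, and a barrier is counted from the complex of the two partners. Also, the bond orders are of Wiberg's kind, in the IAO basis. In the calculation, at 2% of the stretch of the path in which the bonds change the electronic energy at B3LYP-D3(BJ)/def2-SVP in the gas phase is 11.1 kcal/mol above the complex of the two partners, with C5-C6 at 2.67 Å (bond order 0.05), C7-C10 at 2.64 Å (0.05).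

How high is the top of the path? The next thing to look at is the saddle point between the two ends. The calculation finds a barrier in electronic energy above the complex of the two partners at B3LYP-D3(BJ)/def2-SVP in the gas phase that comes to 25.1 kcal/mol. Beside it stands a barrier in electronic energy above the complex of the two partners at ωB97M-V/def2-TZVP//B3LYP-D3(BJ)/def2-SVP in the gas phase that comes to 27.3 kcal/mol.

Where on the path does this saddle point lie? The transition state lies at 55% of the stretch of the path in which the bonds change, and judged by how far the bond changes have come, the transition state is central.

Do the changes come in a sequence of separate stages, and which of the two new bonds has come further at the saddle point? Along the path the bonds change in one stage. As for the two new bonds, C7-C10 and C5-C6 are about equally far along at the transition state. Each of them also has its own midpoint on the path. C7-C10 is half changed at 58% of the stretch of the path in which the bonds change, and C5-C6 is half changed at 61% of that stretch.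

What remains to look at is the product end of the stretch, with the three bridges between C5 and C7 in view. What do the two new bonds look like there, and where does the energy stand? In the computed path, at 99% of the stretch of the path in which the bonds change the electronic energy at B3LYP-D3(BJ)/def2-SVP in the gas phase is 0.9 kcal/mol above the complex of the two partners, with C5-C6 at 1.73 Å (bond order 0.85), C7-C10 at 1.60 Å (0.91).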